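`c1cc(C2CC2)cc([C:4]2=[CH:1][C:6](=[O:9])[C:3](=[O:5])[O:8]2)c1`

Start with the ring as drawn. It has five atoms: C4, C1, C6, C3 and O8. C3 is a carbonyl carbon bearing O5, and it sits between the ring oxygen O8 and C6, a second carbonyl carbon, which bears O9. C1 carries the ring's one hydrogen. C4 carries the aryl group, and that aryl group has a cyclopropyl group on it. The step to look at is `c1cc(C2CC2)cc([C:4]2=[CH:1][C:6](=[O:9])[C:3](=[O:5])[O:8]2)c1>>c1cc(C2CC2)cc([C:4]([CH:1]=[C:6]=[O:9])=[O:8])c1.[C-:3]#[O+:5]`.

As drawn, from left to right, this step is a loss of carbon monoxide from a furan-2,3-dione to an alpha-oxoketene.

Two bonds break, O8-C3 and C3-C6, and C3 leaves with O5 as carbon monoxide, with C3-O5 rising to a triple bond. In the remaining chain, O8-C4 rises to a double bond, C1-C4 drops to a single bond and C6-C1 rises to a double bond.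

The forecaster reasoned that the electron-poor dione unit primed C3 to leave. It argued that stable carbon monoxide and a conjugated product should ease the climb. Two ring bonds would still have to stretch in one transition state, and that should keep the barrier up. The forecaster reasoned that two ring bonds were traded for the strong bond in carbon monoxide and new double bonds in the ketene. Opening the ring should help as well. Bare electronic energy should still end above the reactant.

How high is the climb? Energies are given in electronic energy at ωB97M-V/def2-TZVP//B3LYP-D3(BJ)/def2-SVP in the gas phase, unless something else is named, and a barrier is counted from the reactant at its lowest located minimum. The calculation finds a 28.4 kcal/mol barrier in electronic energy above the reactant at its lowest located minimum at ωB97M-V/def2-TZVP//B3LYP-D3(BJ)/def2-SVP in the gas phase. The blind forecast of 33.0 kcal/mol for the barrier in electronic energy above the reactant at its lowest located minimum at ωB97M-V/def2-TZVP//B3LYP-D3(BJ)/def2-SVP in the gas phase lies 4.6 kcal/mol over the calculated value.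

The same saddle point can be quoted in other kinds of energy. Adding the vibrational ground state, the step has a 25.6 kcal/mol barrier in electronic energy with zero-point energy above the reactant at its lowest located minimum at ωB97M-V/def2-TZVP//B3LYP-D3(BJ)/def2-SVP in the gas phase. The next kind brings a 26.3 kcal/mol barrier in enthalpy above the reactant at its lowest located minimum at ωB97M-V/def2-TZVP//B3LYP-D3(BJ)/def2-SVP in the gas phase. Moving on to the harmonic treatment, we reach a 24.1 kcal/mol barrier in free energy (harmonic, 1 atm) above the reactant at its lowest located minimum at ωB97M-V/def2-TZVP//B3LYP-D3(BJ)/def2-SVP in the gas phase. At the other standard state, the harmonic treatment gives a 24.1 kcal/mol barrier in free energy (harmonic, 1 M) above the reactant at its lowest located minimum at ωB97M-V/def2-TZVP//B3LYP-D3(BJ)/def2-SVP in the gas phase.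

The treatment after Grimme gives each vibration an entropy between that of a harmonic oscillator and that of a free rotor, the softer the vibration the closer to the rotor, while zero-point energy and enthalpy stay harmonic. With it, the step shows a 24.6 kcal/mol barrier in free energy (low modes after Grimme, 1 atm) above the reactant at its lowest located minimum at ωB97M-V/def2-TZVP//B3LYP-D3(BJ)/def2-SVP in the gas phase. The other standard state gives a 24.6 kcal/mol barrier in free energy (low modes after Grimme, 1 M) above the reactant at its lowest located minimum at ωB97M-V/def2-TZVP//B3LYP-D3(BJ)/def2-SVP in the gas phase.

Where does the count start? The path has a starting point of its own, and from there the step has a 28.4 kcal/mol barrier in electronic energy above the minimum at the reactant end of the path at ωB97M-V/def2-TZVP//B3LYP-D3(BJ)/def2-SVP in the gas phase.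

Now for where the step leads. The path has a reaction energy of 12.6 kcal/mol in electronic energy between the minima at the two ends of the path at ωB97M-V/def2-TZVP//B3LYP-D3(BJ)/def2-SVP in the gas phase. The fragments have a reaction energy of 14.6 kcal/mol in electronic energy between the separate, relaxed molecules of the two sides at ωB97M-V/def2-TZVP//B3LYP-D3(BJ)/def2-SVP in the gas phase. A second level gives a reaction energy of 19.4 kcal/mol in electronic energy between the minima at the two ends of the path at B3LYP-D3(BJ)/def2-SVP in the gas phase. The blind forecast of 6.0 kcal/mol for the reaction energy in electronic energy between the separate, relaxed molecules of the two sides at ωB97M-V/def2-TZVP//B3LYP-D3(BJ)/def2-SVP in the gas phase lies 8.6 kcal/mol under the calculated value.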